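In `C[SiH2:2][CH2:1]/[CH:8]=[CH:9]/C1CCC1>>C[SiH2:2][C@@H:9](C1CCC1)[CH:8]=[CH2:1]`, the left side has a silicon atom, Si2, that carries a methyl group and two hydrogens and is bonded to the methylene carbon C1. C1 is bonded to C8, and C8 is joined by a double bond, drawn trans, to C9, which carries a cyclobutyl group and one hydrogen. The step drawn here, read from left to right, is a 1,3-silyl shift of an allylsilane. In the molecule on the right, C9 holds four different groups: Si2, the cyclobutyl group, C8 and a hydrogen. That makes C9 a stereocentre, drawn with one definite configuration. C8 and C1 make up a vinyl group, with C1 as its methylene end. Si2-C9 forms, a new bond between silicon and the carbon that bears the cyclobutyl group. Si2-C1 breaks, so Si2 passes from C1 to C9 across the three-carbon chain. C1-C8 rises to a double bond, and C8-C9 drops to a single bond. Electronic energies in the gas phase are used throughout; the geometries come from B3LYP-D3(BJ)/def2-SVP and stay the same at both levels; by reaction energy is meant the difference between the reactant and the product, each at its lowest located minimum. For this step the calculation gives a reaction energy of 5.2 kcal/mol at B3LYP/def2-SVP and of 3.1 kcal/mol at B3LYP-D3(BJ)/def2-SVP: a shift of -2.1 kcal/mol. Among the 227 steps counted for this class, the median shift is -2.0 kcal/mol, with eight of ten between -2.8 kcal/mol and -0.7 kcal/mol; among those counted, this step lies inside that span. On a further step of the class, the reaction energy at B3LYP-D3(BJ)/def2-SVP is estimated as the one at B3LYP/def2-SVP less 2.0 kcal/mol, with a margin of 1.3 kcal/mol, that span's farthest reach from its median; what the margin covers is the shift's spread among the counted steps, not the error of either level. This step by the rule: 5.2 kcal/mol less 2.0 kcal/mol comes to 3.2 kcal/mol; at B3LYP-D3(BJ)/def2-SVP the calculation gives 3.1 kcal/mol, 0.1 kcal/mol away, inside the margin.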